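`FC(F)(F)/[C:1]([CH:5]=[CH2:3])=[CH:10]/[CH:8]=[CH:6]\[CH3:11]>>FC(F)(F)[C:1](=[CH:5]/[CH3:3])/[CH:10]=[CH:8]\[CH:6]=[CH2:11]`

`C/[C:1]([CH:5]=[CH2:3])=[CH:10]/[CH:8]=[CH:6]\[CH3:11]>>C[C:1](=[CH:5]/[CH3:3])/[CH:10]=[CH:8]\[CH:6]=[CH2:11]`

Read from left to right, both reactions drawn here are of one class: each is a [1,7]-sigmatropic hydrogen shift.

The two structures differ at one position: the group on C1 is trifluoromethyl in the trifluoromethyl member and methyl in the methyl member. The rest of the drawing is common to both. Each reactant is an open chain of seven carbons, read as C3, C5, C1, C10, C8, C6, C11, with double bonds at C5-C3, C10-C1 and C6-C8. C3 is a methylene end, and C11 is a saturated end that carries H11. In both members the bond H11-C3 forms and the bond H11-C11 breaks. Along the chain, C11-C6, C8-C10 and C1-C5 each rises to a double bond, while C6-C8, C10-C1 and C5-C3 each drops to a single bond. The varied group stands on neither of the two carbons that gain or lose a bond to hydrogen. Its carbon, C1, is joined to C5, and C5 is joined to C3, which places C1 two bonds from C3 and four bonds from C11. Each product is again an open triene of seven carbons, with double bonds at C1-C5, C8-C10 and C11-C6; there C11 is a methylene end and C3 a saturated end that carries H11.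

All barriers here are electronic energies from one level, B3LYP-D3(BJ)/def2-SVP; either member's barrier starts from the reactant at its lowest located minimum; a gap is called only where it is larger than 1.0 kcal/mol; no structure is optimised anew in the solvent model: the geometries are the gas-phase ones.

The trifluoromethyl member comes to a barrier of 22.2 kcal/mol in the gas phase, the methyl member to one of 24.3 kcal/mol; the trifluoromethyl member's is the lower by 2.1 kcal/mol.

In a conductor-like polarizable continuum model of acetonitrile the calculation gives 22.6 kcal/mol for the trifluoromethyl member and 25.0 kcal/mol for the methyl member; the trifluoromethyl member's is the lower by 2.4 kcal/mol.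

From the gas phase to the conductor-like model of acetonitrile the trifluoromethyl member's barrier moves by +0.4 kcal/mol and the methyl member's by +0.7 kcal/mol; the gap between the two, counted as the methyl member's barrier less the trifluoromethyl member's, changes from +2.1 kcal/mol to +2.4 kcal/mol, by 0.3 kcal/mol.

Among 164 counted pairs that 66 reactions of the class form, 0.5 kcal/mol is the median size of a barrier's move and 0.1 kcal/mol that of a gap's; eight of ten gaps move by 0.5 kcal/mol or less; 102 of the pairs have a gap that is called in the gas phase: in the conductor-like model of acetonitrile the order is kept in 95 of these, turned round in none and too close to call in 7; the count holds this pair too.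

If a further pair of this class is in question, what the gap is in the gas phase serves as the estimate in the conductor-like model of acetonitrile, and 0.5 kcal/mol is what eight of ten keep within; against a gap's 0.1 kcal/mol, a barrier's own median move is 0.5 kcal/mol: twice as much or more; what is counted is how the change of medium carries through a pair, not the error of the continuum model.

This pair's gap moves by 0.3 kcal/mol, within the 0.5 kcal/mol that eight of ten keep; and the order stands: the lower barrier is the trifluoromethyl member's in the gas phase and in the conductor-like model of acetonitrile.

How often such an estimate holds was counted on some computed cases of the class; for further cases it may hold less often.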